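Student: How high is the barrier for `C/[C:1]([N:5]=[C:4]=O)=[N:9]/[NH:3][CH3:7]>>[H]/[N:3]=[N:9]\[C:1](C)=[N:5]/[C:4](=O)[CH3:7]`, and what does the transition state look like?

Tutor: The forecaster thought of a methyl shift the moment it saw these two structures. Let us walk along the molecule and look at what it saw. In the reactant, the methyl carbon C7 sits on N3, which also carries the hydrogen. N3 is joined to N9, N9 is double-bonded to C1, C1 is joined to N5, and N5 is double-bonded to C4, which also bears the oxygen. In the product, C7 sits on C4 and the hydrogen is still on N3. So C7-C4 forms and C7-N3 breaks. Along the chain, N9-N3 rises to a double bond, C1-N9 drops to a single bond, C1-N5 rises to a double bond and C4-N5 drops to a single bond. Count the atoms from C7 through N3, N9, C1 and N5 to C4 and you have six, the size of the ring that the reacting atoms form at the transition state.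

Now, how would one estimate the climb from this alone? The forecaster reasoned that a methyl group would be a poor migrator in a shift of this kind. It argued that a methyl would offer no lone pair or pi system to support the partially bonded state. The forecaster pictured C7 held by two long, weak partial bonds, and it judged that flattening the tetrahedral carbon would cost a great deal. It thought that the electrophilic carbon C4 would help the methyl arrive. It reasoned that N9 would make N3 a better leaving point by taking up negative character. It concluded that neither effect would make the shift cheap. The forecaster inferred its figure for the barrier from that cost.

The same reasoning went on to the geometry. The forecaster reasoned that the breaking C7-N3 bond should be stretched well beyond a normal single bond. It expected the forming C7-C4 bond to be longer still, since carbon-carbon contacts should be intrinsically longer. It expected both partial bonds to stand roughly midway between intact and absent. It judged that the transition state should be central.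

Now to the calculation, where the level is B3LYP-D3(BJ)/def2-SVP in the gas phase and the energies are given in electronic energy, unless something else is named; a barrier is counted from the minimum at the reactant end of the path. The path runs in one stage. The step as a whole carries a 24.3 kcal/mol reaction energy in electronic energy between the minima at the two ends of the path at B3LYP-D3(BJ)/def2-SVP in the gas phase. For the climb itself the calculation gives a 70.4 kcal/mol barrier in electronic energy above the minimum at the reactant end of the path at B3LYP-D3(BJ)/def2-SVP in the gas phase. The blind forecast of 50.0 kcal/mol for the barrier in electronic energy above the minimum at the reactant end of the path at B3LYP-D3(BJ)/def2-SVP in the gas phase was 20.4 kcal/mol too low.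

Take the bond that is being given up. The reactant has a C7-N3 distance of 1.45 Å at the reactant end of the path. The optimised saddle point shows a C7-N3 distance of 2.12 Å at the transition state. The forecast of 1.95 Å for C7-N3 was 0.17 Å too short.

Turn to the new bond, which ends up with a C7-C4 distance of 1.51 Å at the product end of the path. The saddle point shows a C7-C4 distance of 2.04 Å at the transition state. The forecast of 2.15 Å for C7-C4 was 0.11 Å too long, which counts as a hit. But the guess that C7-C4 would be longer than C7-N3 at the transition state does not hold.

Lengths are one measure, and bond orders are another: bond orders are Wiberg bond orders in the IAO basis and charges are IAO charges. The two partial bonds to the methyl carbon carry a C7-N3 bond order of 0.43 at the transition state and a C7-C4 bond order of 0.42. Along the chain, the nitrogen end has an N9-N3 bond order of 1.47 and a C1-N9 bond order of 1.43. The far end of the chain has a C1-N5 bond order of 1.36 and a C4-N5 bond order of 1.46.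

Now look at the atoms themselves. The methyl carbon carries a charge of -0.27 e on C7 at the reactant end of the path and a charge of -0.42 e on C7 at the transition state. The nitrogen it leaves has a charge of -0.23 e on N3 at the reactant end of the path and a charge of -0.21 e on N3 at the transition state. The carbon it reaches has a charge of 0.49 e on C4 at the reactant end of the path and a charge of 0.42 e on C4 at the transition state.

That leaves your second question, the look of the transition state. C7-N3 has covered 58% of the way to its product bond order, and C7-C4 has covered 42% of the way to its product bond order. On average the two forming and breaking bonds stand at 50% of their change in bond order. The calculation also yields a synchronicity of 0.84 at the transition state. The blind forecast that the transition state would be central holds: this is a central transition state.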